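Eyes on the board, please, and take a moment with this reaction: `C(CO[C@@H]1[C@@H](OC[C:1]#[CH:8])[C@H]2[C@H](O[C@H]1c1ccccc1)CO[C@@H](c1ccccc1)O2)#C.c1(ccc(F)cc1)C[N:4]=[N+:6]=[N-:2]>>C1O[C@H](O[C@@H]2[C@@H]1O[C@H]([C@H](OCC#C)[C@H]2OC[c:1]1[n:2][n:6][n:4](Cc2ccc(F)cc2)[cH:8]1)c1ccccc1)c1ccccc1`. The first thing the forecaster thought was that neither partner would be strongly activated. The forecaster saw the structures, the changing bonds, the method and the questions, but no number. This is a cycloaddition of an azide to a terminal alkyne that gives the 1,4-triazole.

What can you read off the drawing for yourself? The substrate carries two terminal alkyne arms. The arm with C1 and C8 reacts, and the other stands unchanged in the product. C8 bears the hydrogen, and C1 bears the methylene group next to the ether oxygen. In the fluorobenzyl azide, N4 bears the benzyl carbon, N6 is the central nitrogen and N2 is the terminal one. Two bonds form, C8-N4 and C1-N2. The product holds a five-membered triazole ring.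

How high should the barrier be? The forecaster judged that the oxymethylene group on the alkyne would be only weakly electron-withdrawing. It reasoned that the benzyl group would separate the fluoroaryl ring from the azide. So the barrier should resemble that of a simple alkyl azide with a simple alkyne. The forecaster expected the main cost to come from bending the azide and the alkyne. It argued that dispersion contacts should shave something off that estimate. The forecaster pictured the fluorobenzyl ring lying against the acetal or the phenyl groups of the substrate.

And what about the two forming bonds? The forecaster reasoned that N4 should carry the larger coefficient in the relevant frontier orbital. It also expected N4 to attack the unhindered terminal carbon. C8-N4 should therefore be the shorter of the two. The forecaster expected C1-N2 at the substituted alkyne carbon to be the longer.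

Now you can turn to the calculation. The neural network potential OrbMol v2 produced geometries and energies. The potential approximates ωB97M-V with def2-TZVPD. Geometries and energies both carry a correction from a small network trained on related steps at the potential's target DFT level. Numbers mean gas-phase electronic energy, counted from the separated molecules.

How high is the climb, then? The calculation arrives at a barrier of 11.6 kcal/mol. The blind forecast of 17.0 kcal/mol for the barrier lies 5.4 kcal/mol over the calculated value. For the step as a whole, you can write down an energy of reaction of -83.0 kcal/mol between the isolated, relaxed molecules of the two sides. The barrier comes from a single initial conformer.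

Next, look inside the saddle point. Bond orders (Wiberg) and charges were taken from GFN2-xTB. How far have the bonds changed there? The two new bonds appear as C8-N4 with a bond order of 0.26 at the saddle point, beside C1-N2 with a bond order of 0.26. The alkyne unit contributes C8-C1 with a bond order of 2.59. The azide chain offers N4-N6 with a bond order of 1.46, along with N6-N2 with a bond order of 2.09.

Where does the charge go? The substrate has given up electron density at the saddle point, and the fluorobenzyl azide has taken up electron density at the saddle point.

What do the new bonds look like in the finished ring? The product has C8-N4 at 1.35 Å in the path's last minimum, with C1-N2 of length 1.36 Å in the path's last minimum.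

Finally, go back to the transition state and put a ruler on each forming bond. The computed structure has C8-N4 measuring 2.11 Å at the saddle. The forecast of 2.13 Å for C8-N4 is 0.02 Å longer than the calculated value. Its partner bond appears as C1-N2 measuring 2.19 Å in the transition structure. The guess of 2.24 Å for C1-N2 is 0.05 Å longer than the calculated value.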